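Bonds to make and break, as the labels of `N#CC[N:6]=[N+:2]=[N-:4].Br[C:7]#[CH:8]>>N#CC[n:6]1[n:2][n:4][c:7](Br)[cH:8]1` set them out: N6-C8 and N4-C7 are the two new bonds, and no bond is broken outright. As drawn, from left to right, this step is a 1,3-dipolar cycloaddition of an azide to an alkyne. The left-hand molecule, azidoacetonitrile, is small: one methylene carbon carrying a cyano group on one side and a chain of three nitrogens on the other. N6 is the nitrogen attached to that methylene carbon. N2 is the middle nitrogen of the chain, with a formal positive charge, and N4 is the outer nitrogen, with a formal negative charge. As drawn, N6 is double-bonded to N2 and N2 is double-bonded to N4. The two ends of the chain, N6 and N4, are the atoms that take up new bonds, while N2 gains no bond to carbon. The right-hand molecule, bromoacetylene, is two carbons joined by a triple bond. C7 carries the bromine and C8 carries the hydrogen. The pairing as drawn puts N6 on the hydrogen-bearing carbon C8 and N4 on the bromine-bearing carbon C7. C8-C7 drops to a double bond in the Kekulé drawing of the new ring. The cyano group and the methylene carbon stand outside the reacting atoms, and none of their bonds changes. What is new in the product is a five-membered triazole ring with no formal charges: N6 carries the cyanomethyl group as a ring substituent, C7 holds its bromine next to N4, and C8 holds its hydrogen next to N6. Both barriers are electronic energies in the gas phase, counted from the separated molecules, on geometries from B3LYP-D3(BJ)/def2-SVP. This step's barrier is 20.0 kcal/mol at B3LYP/def2-SVP and 14.9 kcal/mol at B3LYP-D3(BJ)/def2-SVP: it moves by -5.1 kcal/mol. Over 125 steps of the class, computed alike, that change has a median of -6.6 kcal/mol; its middle eight tenths run from -8.0 kcal/mol to -5.2 kcal/mol: this step lies over the upper end of that span. The barrier at B3LYP/def2-SVP with the class's median added came within 1.4 kcal/mol of the barrier at B3LYP-D3(BJ)/def2-SVP in eight of ten or more of these steps: allow for as much on a next step of the class. On this step itself 20.0 kcal/mol with the median added gives 13.4 kcal/mol, 1.5 kcal/mol from the 14.9 kcal/mol at B3LYP-D3(BJ)/def2-SVP: outside that allowance.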